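The drawing comes first: `CC(C)(c1ccccc1)[C:3]#[CH:8].C[B:6](Cl)[Cl:7]>>CC(C)(c1ccccc1)/[C:3](=[CH:8]/[Cl:7])[B:6](C)Cl`. The alkyne is terminal. C8 carries only a hydrogen, while C3 carries a quaternary carbon with two methyl groups and a phenyl ring. On the other side, B6 carries a methyl group and two chlorines, and one of those chlorines is Cl7.

The step drawn here, read from left to right, is a haloboration of an alkyne, boron and the halogen adding to one side over four centres. Partner A is `[CH:8]#[C:3]C(C)(C)c1ccccc1`, which bears C3 and C8, and partner B is `C[B:6](Cl)[Cl:7]`, which bears B6 and Cl7.

Reading across the arrow, C3-B6 and C8-Cl7 are new bonds, B6-Cl7 breaks, and C3-C8 drops to a double bond. Boron ends up on the carbon that carries the quaternary centre, and Cl7 travels from boron to the carbon that carries the hydrogen. That leaves the practical questions. How stretched is this four-atom arrangement at the top of the path? Does boron get hold of carbon before the chlorine arrives at C8, or do both happen at once? Which partner supplies the electrons?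

Start with the geometry. The saddle point has 1.74 Å for C3-B6 and 2.45 Å for C8-Cl7 and 1.97 Å for B6-Cl7 at the transition state. Partner B starts out with B6-Cl7 measuring 1.77 Å at the reactant end of the path. For scale, the drawn product has C3-B6 measuring 1.57 Å at the product end of the path and C8-Cl7 measuring 1.76 Å.

How far has each bond come? By bond order is meant the Wiberg bond order in the IAO basis, by charge the IAO charge, at B3LYP-D3(BJ)/def2-SVP. C3-B6 has covered 62% of the way to its product bond order at the transition state, and C8-Cl7 has covered 22% of the way to its product bond order. For the bond being given up, B6-Cl7 has covered 36% of the way to its product bond order. The three forming and breaking bonds have made 40% of their change in bond order on average, and the transition state is central.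

Now the sequence. Along the path C3-B6 changes before C8-Cl7, while along the path C8-Cl7 and B6-Cl7 change together. The path has a single stage.

On the question of electrons, partner A has given up 0.30 e of charge at the transition state, and partner B has taken up 0.30 e of charge at the transition state. The orbitals point the same way: the gap from the HOMO of partner A to the LUMO of partner B at B3LYP-D3(BJ)/def2-SVP, 5.6 eV, is smaller than the gap from the HOMO of partner B to the LUMO of partner A at B3LYP-D3(BJ)/def2-SVP, 8.1 eV. At the alkyne end, the calculation starts with C8 with a charge of -0.25 e at the reactant end of the path and arrives at C8 with a charge of -0.01 e at the transition state.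

How high is the climb? The level is ωB97M-V/def2-TZVP//B3LYP-D3(BJ)/def2-SVP in the gas phase, the energies are given in electronic energy and a barrier is counted from the separated molecules, unless something else is named. The climb to this transition state comes out as an 18.5 kcal/mol barrier above the separated molecules, in electronic energy at ωB97M-V/def2-TZVP//B3LYP-D3(BJ)/def2-SVP in the gas phase. Where does the step end? It closes with a reaction energy of -13.8 kcal/mol between the separate, relaxed molecules of the two sides, in electronic energy at ωB97M-V/def2-TZVP//B3LYP-D3(BJ)/def2-SVP in the gas phase.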